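Which bonds are lost, and what stands on each side, in the step `CC1=[CH:10][C@@H:4]2[N:7]=[N:8][C@@:2]1(C)[N:9]=[N:1]2>>Cc1[c:2](C)[n:8][n:7][cH:4][cH:10]1.[N:1]#[N:9]`? C2 bears a methyl group, and the unlabelled ring carbon joined to it bears a second one; C4 bears a hydrogen, and C10 next to it bears another. The step drawn here, read from left to right, is a retro-Diels-Alder loss of dinitrogen from the bicyclic adduct of an azine and an alkyne. The reactant `CC1=[CH:10][C@H:4]2[N:1]=[N:9][C@:2]1(C)[N:8]=[N:7]2` has C2 and C4 as bridgeheads, joined by three bridges of two atoms each: N7-N8, N9-N1 and the carbon-carbon double bond from C10 to the methyl-bearing ring carbon. N7-N8 and N9-N1 are drawn double. On the product side stand two separate molecules: `Cc1[cH:10][cH:4][n:7][n:8][c:2]1C` is a dimethylpyridazine, a single ring of six atoms, and `[N:1]#[N:9]` is dinitrogen. C2-N9 and N1-C4 break. No new bond joins two atoms that were apart in the reactant. N9-N1 is the triple bond of dinitrogen. The product ring is built from C2, N8, N7, C4, C10 and the methyl-bearing carbon, and its bonds are drawn alike. C2 and C4 each have four neighbours in the reactant and three in the product. The comparison is of electronic energies in the gas phase; a reaction energy is the difference between the separate, relaxed molecules of the two sides; both levels are run on one set of geometries, from B3LYP-D3(BJ)/def2-SVP. For this step the calculation gives a reaction energy of -63.5 kcal/mol at M06-2X/def2-TZVP and of -61.7 kcal/mol at ωB97M-V/def2-TZVP, a shift of +1.8 kcal/mol. In this class, with 54 steps counted, the same change of level shifts the reaction energy by +2.0 kcal/mol in the median, by +1.7 kcal/mol to +2.2 kcal/mol in eight of ten; this step is among those counted and lies inside that span. For a further step of this class, the reaction energy at ωB97M-V/def2-TZVP is estimated as the one at M06-2X/def2-TZVP plus 2.0 kcal/mol, give or take 0.3 kcal/mol, that span's farthest reach from its median; the margin is on the shift between the two levels alone, not on how accurate either level is. This step by the rule: -63.5 kcal/mol plus 2.0 kcal/mol comes to -61.5 kcal/mol; the calculation at ωB97M-V/def2-TZVP has -61.7 kcal/mol; the difference, 0.2 kcal/mol, is inside the margin; the rule aside, 1.8 kcal/mol separates the value at M06-2X/def2-TZVP from the value at ωB97M-V/def2-TZVP.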